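`CO[C:6]([O:4][CH2:2][C:7](Cl)=[CH2:9])=[CH2:5]`

Two bonds define this step: C5-C9 forms and O4-C2 breaks. The starting material `CO[C:6]([O:4][CH2:2][C:7](Cl)=[CH2:9])=[CH2:5]` carries an allyl-type chain, C2, C7 and C9, attached through O4 to C6, and C6 in turn bears the terminal methylene C5 and a methoxy group. A chlorine atom stands on C7. As drawn, the remaining changes go with these two. C6-O4 rises to a double bond and C5-C6 drops to a single bond, which turns the vinyl ether end into the methyl ester of `CO[C:6](=[O:4])[CH2:5][CH2:9][C:7](Cl)=[CH2:2]`. In the allyl part, C2-C7 rises to a double bond while C7-C9 drops to a single bond, so the chlorine-bearing alkene is kept but is moved along the chain. At the saddle point the reacting atoms O4, C2, C7, C9, C5 and C6 form a ring of six atoms, in a boat shape. The saddle point and the minima on both sides were optimised at B3LYP-D3(BJ)/def2-SVP in the gas phase; the other levels considered are single points on those structures.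

What remains open is a matter of numbers. How high is the barrier of this rearrangement, and by how much does the value differ among the levels applied to it? What is the share of the dispersion term? For what comes next, barriers are counted from the reactant at its lowest located minimum; unless something else is named they are given in electronic energy, in the gas phase, at B3LYP-D3(BJ)/def2-SVP.

The shifts are taken up ahead of the absolute values. For the dispersion correction, at B3LYP-D3(BJ)/def2-SVP, in electronic energy, the D3(BJ) dispersion term lowers the barrier, counted from the reactant at its lowest located minimum, by 2.4 kcal/mol. For the second level, in electronic energy in the gas phase, the change from B3LYP-D3(BJ)/def2-SVP to ωB97M-V/def2-TZVP//B3LYP-D3(BJ)/def2-SVP raises the barrier, counted from the reactant at its lowest located minimum, by 5.7 kcal/mol.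

The barriers themselves can then be set side by side for this one saddle point: with the saddle point and the minima on both sides kept as optimised at B3LYP-D3(BJ)/def2-SVP, the barrier in electronic energy above the reactant at its lowest located minimum in the gas phase comes to 23.0 kcal/mol at B3LYP-D3(BJ)/def2-SVP, 25.4 kcal/mol at B3LYP/def2-SVP and 28.7 kcal/mol at ωB97M-V/def2-TZVP.

The reaction energy is a separate question: how does the ester stand relative to the starting ether? The geometry's own level yields a reaction energy in electronic energy between the separate, relaxed molecules of the two sides at B3LYP-D3(BJ)/def2-SVP in the gas phase that comes to -37.0 kcal/mol. Leaving out the dispersion term gives a reaction energy in electronic energy between the separate, relaxed molecules of the two sides at B3LYP/def2-SVP//B3LYP-D3(BJ)/def2-SVP in the gas phase that comes to -37.0 kcal/mol. The remaining single point comes out with a reaction energy in electronic energy between the separate, relaxed molecules of the two sides at ωB97M-V/def2-TZVP//B3LYP-D3(BJ)/def2-SVP in the gas phase that comes to -37.6 kcal/mol.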